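Bonds to make in `COC(=O)[N-:4]/[N+:2](C)=[N:5]/C.c1cc([C:6]#[CH:3])co1>>COC(=O)[N:4]1[N:2](C)[N:5](C)[C:6](c2ccoc2)=[CH:3]1`: N5-C6 forms and N4-C3 forms, and nothing breaks outright. As drawn, from left to right, this step is a 1,3-dipolar cycloaddition of an azimine to an alkyne.

Take the left partner. It is a chain of three nitrogens, N4, N2 and N5 in that order. N4 carries a formal negative charge and N2 a formal positive one. N5-N2 is drawn as a double bond and N2-N4 as a single bond. The two ends of the chain, N4 and N5, take up the new bonds, and N2 in the middle takes none. Each nitrogen of the chain has one substituent. N4 bears the ester group: its carbonyl carbon is bonded directly to N4, and that carbon also holds the carbonyl oxygen and the methoxy oxygen. N2 bears a methyl group, and N5 bears another.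

Now the right partner. C6 and C3 are the two alkyne carbons, joined by a triple bond as drawn. C3 is the terminal carbon and carries one hydrogen. C6 carries a furan, a five-membered ring with one oxygen, attached through a ring carbon that has no bond to that oxygen.

The pairing as drawn joins N5, with its methyl group, to the furan-bearing C6, and N4, with its ester group, to the hydrogen-bearing C3.

On the product side, the atoms N4, N2, N5, C6 and C3 make up a five-membered ring, closed by the new bonds N5-C6 and N4-C3. N5-N2 drops to a single bond. C6-C3 drops to a double bond, which is now the one double bond of that ring. N2-N4 is drawn single on both sides. The formal charges of the azimine are gone from the drawing. Every substituent stays where it was: the ester group on N4, the methyl groups on N2 and N5, the furan on C6, the hydrogen on C3. The furan ring itself is drawn the same on both sides.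

At the transition state the reacting atoms form a ring of five atoms.

Energies are electronic, at B3LYP-D3(BJ)/def2-SVP in the gas phase, counted from the complex of the two partners; how far a bond has come means the share made of its change in Wiberg bond order between the path's two ends. 16.9 kcal/mol is the barrier, -45.3 kcal/mol the reaction energy. The saddle point has N5-C6 at 2.27 Å (bond order 0.28) and N4-C3 at 2.07 Å (bond order 0.36). The 158 steps of its class, computed alike, have a median of 30% for how far the two forming bonds have come at the saddle point, and eight of ten lie between 28% and 32%; here it is 30% on the mean: this step lies inside that span. Halved at the median of their reaction energies, -51.5 kcal/mol, these steps show a median of 29% at the saddle points of the more downhill half and of 30% in the other half: within a point of each other: in this class the two halves do not part; this step is of the less downhill half. Its class beside two others computed alike, in the order of their median reaction energies; each gives that median and the median of how far the bonds have come at the saddle points: this step's own class, 158 steps: -51.5 kcal/mol, 30%; 142 steps of the kind a loss of carbon dioxide from a beta-lactone ([2+2] cycloreversion to an alkene): -14.7 kcal/mol, 59%; 508 steps of the kind a [1,5]-sigmatropic hydrogen shift: -3.4 kcal/mol, 49%. Within 2 points of the median of this step's class: there lie eight of ten or more of its steps, and so much a next step of the class has to allow for.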